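`COC(=O)C[S@:7](=O)[O:2][CH2:8][C:5]#[C:1]C`

Question: how high is the barrier of the step below at each level of theory used, and how far apart do the values lie?

The bonds to be made and broken are C1-S7 and C8-O2, in the reaction `COC(=O)C[S@:7](=O)[O:2][CH2:8][C:5]#[C:1]C>>COC(=O)C[S:7](=O)([C:1](C)=[C:5]=[CH2:8])=[O:2]`. C1-S7 is the new bond, and C8-O2 breaks. In the reactant, O2 links S7 to the methylene carbon C8; C8 stands on C5, and C5 is triply bonded to C1, which carries the methyl group. S7 also bears a doubly bonded oxygen and the methylene group that leads to the methyl ester. In the product, S7 is bonded to C1, and C8 has left O2, so the carbon chain now hangs on sulfur by its other end. O2-S7 rises to a double bond, and so does C5-C8. C1-C5, drawn triple in the reactant, is drawn double in the product, and C1, C5 and C8 form an allene unit with C8 as its terminal methylene group. The ester group takes no part in these changes as drawn.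

As drawn, from left to right, this step is a [2,3] rearrangement of a propargyl sulfinate to an allenyl sulfone.

At the saddle point, the reacting atoms S7, O2, C8, C5 and C1 form a ring of five atoms. This saddle point and the minima on both sides were optimised at B3LYP-D3(BJ)/def2-SVP; the other two levels are single points on those structures. What barrier does the level of the structures give? What do the other two levels give, and how far does each lie from that first value? What reaction energy stands beside each barrier?

What follows is electronic energy at B3LYP-D3(BJ)/def2-SVP in the gas phase, with each barrier counted from the reactant at its lowest located minimum, wherever nothing else is named. The calculation finds for this step a barrier of 35.8 kcal/mol at B3LYP-D3(BJ)/def2-SVP in the gas phase, in electronic energy, above the reactant at its lowest located minimum. Between the two ends of the step stands a 2.2 kcal/mol reaction energy at B3LYP-D3(BJ)/def2-SVP in the gas phase, in electronic energy, between the reactant and the product, each at its lowest located minimum.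

Next comes the single point with the dispersion term left out of the energy, which gives a barrier of 36.5 kcal/mol at B3LYP/def2-SVP//B3LYP-D3(BJ)/def2-SVP in the gas phase, in electronic energy, above the reactant at its lowest located minimum. The two ends of the step are separated there by a 3.7 kcal/mol reaction energy at B3LYP/def2-SVP//B3LYP-D3(BJ)/def2-SVP in the gas phase, in electronic energy, between the reactant and the product, each at its lowest located minimum. At B3LYP-D3(BJ)/def2-SVP, in electronic energy, the D3(BJ) dispersion term moves the barrier, counted from the reactant at its lowest located minimum, by 0.7 kcal/mol: the two values count as about the same.

One level remains. Its single point on the same structures yields a barrier of 41.7 kcal/mol at M06-2X/6-31G(d)//B3LYP-D3(BJ)/def2-SVP in the gas phase, in electronic energy, above the reactant at its lowest located minimum. For the two ends of the step it yields a 2.2 kcal/mol reaction energy at M06-2X/6-31G(d)//B3LYP-D3(BJ)/def2-SVP in the gas phase, in electronic energy, between the reactant and the product, each at its lowest located minimum. Going from B3LYP-D3(BJ)/def2-SVP to M06-2X/6-31G(d)//B3LYP-D3(BJ)/def2-SVP, in electronic energy in the gas phase, raises the barrier, counted from the reactant at its lowest located minimum, by 5.9 kcal/mol. Outside that comparison, ωB97M-V/def2-TZVP, which benchmarks usually find more accurate, gives this step a barrier of 34.8 kcal/mol on the same geometries. For steps of this kind ωB97M-V/def2-TZVP puts the reaction energy about 11 kcal/mol lower than M06-2X/6-31G(d) does, which would make it about -9 kcal/mol for this step. In electronic energy the step is therefore downhill, not uphill.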